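The reactant `CCC/[CH:4]=[CH:8]\[O:9][CH2:7]/[CH:3]=[CH:1]/C` is an allyl vinyl ether. O9 links the vinylic carbon C8 to the methylene carbon C7. On the vinyl side, C4 carries a propyl chain; on the allyl side, C1 carries a methyl group. In the product `CCC[C@@H:4]([C@H:1](C)[CH:3]=[CH2:7])[CH:8]=[O:9]` the bond C4-C1 forms and O9-C7 breaks. C8-O9 rises to a double bond, giving the aldehyde, and C7-C3 rises to a double bond, giving the vinyl end. C4-C8 drops to a single bond, and C3-C1 drops to a single bond. C4 and C1 become neighbouring stereocentres. At the transition state the reacting atoms form a ring of six atoms in a boat shape.

The forecaster reasoned that the chair arrangement would normally be the cheaper one. It reasoned that the boat would pay for eclipsing along the forming bond and for a flagpole-type contact between the two fragments. The forecaster thought that the propyl group on C4 would take away part of the chair's advantage, because a chair would force it into a pseudoaxial position. The forecaster argued that alkyl groups at both ends would add some cost but would also stabilise developing partial charges. The barrier was therefore expected to lie somewhat above that of an unsubstituted parent in the chair. For the reaction energy, the forecaster reasoned that a strong carbonyl would be gained, and that a carbon-oxygen single bond would be traded for a carbon-carbon single bond. It reasoned that exchanging the internal alkene for a terminal one would take a little back.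

As a convention, energies are given in electronic energy at ωB97M-V/def2-TZVP//B3LYP-D3(BJ)/def2-SVP in the gas phase, unless something else is named, and a barrier is counted from the reactant at its lowest located minimum. For this saddle point the calculation gives a barrier of 36.0 kcal/mol in electronic energy above the reactant at its lowest located minimum at ωB97M-V/def2-TZVP//B3LYP-D3(BJ)/def2-SVP in the gas phase. On the height of the climb: the blind forecast of 33.0 kcal/mol for the barrier in electronic energy above the reactant at its lowest located minimum at ωB97M-V/def2-TZVP//B3LYP-D3(BJ)/def2-SVP in the gas phase came out 3.0 kcal/mol too low. Between the two sides lies a reaction energy of -15.5 kcal/mol in electronic energy between the separate, relaxed molecules of the two sides at ωB97M-V/def2-TZVP//B3LYP-D3(BJ)/def2-SVP in the gas phase. The blind forecast of -18.0 kcal/mol for the reaction energy in electronic energy between the separate, relaxed molecules of the two sides at ωB97M-V/def2-TZVP//B3LYP-D3(BJ)/def2-SVP in the gas phase came out 2.5 kcal/mol too low.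

The starting point of the count comes next. The same saddle point also has a barrier of 32.1 kcal/mol in electronic energy above the minimum at the reactant end of the path at ωB97M-V/def2-TZVP//B3LYP-D3(BJ)/def2-SVP in the gas phase.

The level of theory is varied next, on unchanged geometries: keeping the structures of the saddle point and of the minima on both sides as B3LYP-D3(BJ)/def2-SVP gave them, the barrier in electronic energy above the reactant at its lowest located minimum in the gas phase is 29.8 kcal/mol at B3LYP-D3(BJ)/def2-SVP, 36.0 kcal/mol at M06-2X/6-311+G(d,p), 34.2 kcal/mol at ωB97X-D/6-311+G(d,p), 37.2 kcal/mol at ωB97X-D/def2-SVP and 36.0 kcal/mol at ωB97M-V/def2-TZVP. Against the geometry's own level, in electronic energy in the gas phase, the change from B3LYP-D3(BJ)/def2-SVP to M06-2X/6-311+G(d,p)//B3LYP-D3(BJ)/def2-SVP raises the barrier, counted from the reactant at its lowest located minimum, by 6.2 kcal/mol. Likewise, in electronic energy in the gas phase, the change from B3LYP-D3(BJ)/def2-SVP to ωB97X-D/6-311+G(d,p)//B3LYP-D3(BJ)/def2-SVP raises the barrier, counted from the reactant at its lowest located minimum, by 4.5 kcal/mol. With the other basis set, in electronic energy in the gas phase, the change from B3LYP-D3(BJ)/def2-SVP to ωB97X-D/def2-SVP//B3LYP-D3(BJ)/def2-SVP raises the barrier, counted from the reactant at its lowest located minimum, by 7.4 kcal/mol.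

The medium is varied last. For acetonitrile, going from the gas phase to a conductor-like polarizable continuum model of acetonitrile at B3LYP-D3(BJ)/def2-SVP, in electronic energy, lowers the barrier, counted from the reactant at its lowest located minimum, by 1.8 kcal/mol, while going from the gas phase to the SMD (solvation model based on density) continuum model of acetonitrile at B3LYP-D3(BJ)/def2-SVP, in electronic energy, moves the barrier, counted from the reactant at its lowest located minimum, by 1.0 kcal/mol, which counts as about the same. For toluene, going from the gas phase to a conductor-like polarizable continuum model of toluene at B3LYP-D3(BJ)/def2-SVP, in electronic energy, moves the barrier, counted from the reactant at its lowest located minimum, by 1.0 kcal/mol, which counts as about the same, and going from the gas phase to the SMD (solvation model based on density) continuum model of toluene at B3LYP-D3(BJ)/def2-SVP, in electronic energy, moves the barrier, counted from the reactant at its lowest located minimum, by 0.4 kcal/mol, which counts as about the same.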